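Start with what is drawn. The ring in `Clc1cccc([C@H:8]2[CH:4]=[CH:5][CH2:9]2)c1` has four carbons: C8, C4, C5 and C9. C8 carries a chlorophenyl group and one hydrogen, with the chlorine meta on the aryl ring. C9 is a methylene, and C4 and C5 hold the ring's only double bond. The aryl group therefore stands on a ring carbon with the methylene on one side and the alkene on the other. The two reactant drawings, `Clc1cccc([C@H:8]2[CH:4]=[CH:5][CH2:9]2)c1` and `Clc1cccc([C@@H:8]2[CH:4]=[CH:5][CH2:9]2)c1`, are mirror images at C8, and either enantiomer can take either path described below.

Two products can be drawn from this ring, and the bonds that change are the same for both. C8-C9 breaks, C8-C4 rises to a double bond, C5-C9 rises to a double bond and C4-C5 drops to a single bond. The whole change on the E-alkene path is `Clc1cccc([C@H:8]2[CH:4]=[CH:5][CH2:9]2)c1>>Clc1cccc(/[CH:8]=[CH:4]/[CH:5]=[CH2:9])c1`, and on the Z-alkene path it is `Clc1cccc([C@@H:8]2[CH:4]=[CH:5][CH2:9]2)c1>>Clc1cccc(/[CH:8]=[CH:4]\[CH:5]=[CH2:9])c1`. The two paths go by name and not by bonds: one ends at `C=C/C=C/c1cccc(Cl)c1` and the other at `C=C/C=C\c1cccc(Cl)c1`. The question for anyone after either diene is how high each barrier stands.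

The forecaster pictured the aryl group on C8 turning outward on the way to the E-alkene and inward on the way to the Z-alkene. It reasoned that an inward turn would swing the ring past the hydrogen on C5 and twist it out of conjugation, but it was mistaken about that hydrogen, which points away while the aryl group swings toward C9. The forecaster reasoned that an outward turn would leave the ring conjugated with the developing diene and clear of other atoms. It argued that a contact between the ring and the hydrogen on C5 should also burden the Z diene, and, following its mistaken picture of the turn, that part of this burden would already appear at the transition state. The forecaster expected that the E-alkene path would have the lower barrier by a clear margin.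

Energies are given in electronic energy at ωB97M-V/def2-TZVP//B3LYP-D3(BJ)/def2-SVP in the gas phase, unless something else is named, and a barrier is counted from the reactant at its lowest located minimum. The blind forecast that the E-alkene path would have the lower barrier holds: the barrier in electronic energy above the reactant at its lowest located minimum at ωB97M-V/def2-TZVP//B3LYP-D3(BJ)/def2-SVP in the gas phase on the Z-alkene path, 39.6 kcal/mol, is higher than that on the E-alkene path, 31.5 kcal/mol. On the size of the gap, the blind forecast of 5.0 kcal/mol for the gap by which the E-alkene path would lie below the other, both barriers taken in electronic energy above the reactant at its lowest located minimum at ωB97M-V/def2-TZVP//B3LYP-D3(BJ)/def2-SVP in the gas phase, came out 3.1 kcal/mol too small.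

Back to the fork itself: the barrier in electronic energy above the reactant at its lowest located minimum at ωB97M-V/def2-TZVP//B3LYP-D3(BJ)/def2-SVP in the gas phase of the E-alkene path lies 8.1 kcal/mol below that of the Z-alkene path. The E-alkene path is favoured over the Z-alkene path, of the paths computed.

Now to the saddle points themselves, where one note is needed: charges are IAO charges and bond orders are Wiberg bond orders in the IAO basis, at B3LYP-D3(BJ)/def2-SVP. Each saddle point can be placed along its path, and the transition state is central in both paths. The atoms to check for charge are the two ends of the C8-C9 bond. The two paths are about the same in the charge on C8 and the charge on C9, all at the transition state.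

Each path then ends at its diene, and the reaction energy in electronic energy between the separate, relaxed molecules of the two sides at ωB97M-V/def2-TZVP//B3LYP-D3(BJ)/def2-SVP in the gas phase on the E-alkene path, -11.6 kcal/mol, is lower than that on the Z-alkene path, -9.2 kcal/mol. One last check uses the energies from the geometry optimisations themselves: the barrier in electronic energy above the reactant at its lowest located minimum at B3LYP-D3(BJ)/def2-SVP in the gas phase on the Z-alkene path, 35.4 kcal/mol, is higher than that on the E-alkene path, 27.6 kcal/mol.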